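Three bonds have to change in `CC(=O)O[CH2:2][C:1]1([N+:3](=[O:7])[O-:5])CCCCC1>>CC(=O)O[CH:2]=[C:1]1CCCCC1.[N:3](=[O:7])[OH:5]`: H2-O5 forms, H2-C2 breaks and C1-N3 breaks. The step drawn here, read from left to right, is a five-centre loss of nitrous acid from a nitroalkane.

Start with the reactant. It holds a six-membered carbon ring. One ring carbon, C1, bears two groups: the nitro group, joined through N3, and the carbon C2. C2 carries the ester oxygen and two hydrogens, of which H2 is the one that moves. The nitro group has a formal positive charge on N3 and a formal negative charge on O5, and O7 is joined to N3 by a double bond.

On the right of the arrow stand two molecules. In one of them C2-C1 rises to a double bond, the ester oxygen stays on C2, and C2 keeps its other hydrogen. The carbon ring stays intact. The other molecule is nitrous acid, in which the former H2 is bonded to O5, and N3 carries both O5 and O7. So H2 has to pass from C2 to O5, and N3 has to leave C1.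

Two conventions fix the terms of the path. What follows is electronic energy at B3LYP-D3(BJ)/def2-SVP in the gas phase, with each barrier counted from the minimum at the reactant end of the path, wherever nothing else is named. For the bonds, the bond orders are of Wiberg's kind, in the IAO basis.

Now the path itself. Along the path the bonds change in one stage. The atoms to watch on the climb are H2, with its bonds to C2 and O5, and the pair C1 and N3. 75% of the way along the stretch of the path in which the bonds change, the electronic energy at B3LYP-D3(BJ)/def2-SVP in the gas phase lies 42.3 kcal/mol above the minimum at the reactant end of the path; H2-O5 measures 1.43 Å (bond order 0.26), H2-C2 measures 1.21 Å (0.60), C1-N3 measures 2.34 Å (0.25).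

Where on the path does the transition state lie? The transition state is reached at 79% of the stretch of the path in which the bonds change.

How far have the bond changes come at that point? Judged by how far the bond changes have come at the transition state, 62% on average (under 40% early, over 60% late), the transition state is late; the per cent of the stretch says where it lies on the way, which is another measure.

How high is the transition state above the reactant end? In the calculation the climb amounts to a barrier of 43.9 kcal/mol above the minimum at the reactant end of the path, in electronic energy at B3LYP-D3(BJ)/def2-SVP in the gas phase, with a barrier of 46.9 kcal/mol above the minimum at the reactant end of the path, in electronic energy at ωB97M-V/def2-TZVP//B3LYP-D3(BJ)/def2-SVP in the gas phase beside it.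

Do H2-C2 and H2-O5 change one after the other, or together? Along the path H2-C2 and H2-O5 change together.

And at the transition state, does either of these two bonds stand further along? At the transition state, H2-C2 and H2-O5 are about equally far along.

Where along the stretch does C1-N3 change? C1-N3 is half changed at 55% of the stretch of the path in which the bonds change.

Beyond the transition state, the bonds to look at are again H2-O5, H2-C2 and C1-N3. 99% of the way along the stretch of the path in which the bonds change, the electronic energy at B3LYP-D3(BJ)/def2-SVP in the gas phase lies 32.9 kcal/mol above the minimum at the reactant end of the path; H2-O5 measures 0.99 Å (bond order 0.75), H2-C2 measures 1.81 Å (0.08), C1-N3 measures 2.43 Å (0.04). From the point at 99% of that stretch the energy has 13.1 kcal/mol yet to fall to the minimum at the product end of the path. The computed step has a reaction energy that comes to 19.8 kcal/mol between the minima at the two ends of the path, in electronic energy at B3LYP-D3(BJ)/def2-SVP in the gas phase.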